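What do people mean by "the barrier", if one saddle point can be quoted as several different numbers?

Good question. Let's take a real step and read its structures before touching any energy. Here it is: `COC(=O)C[CH2:6][C:4](=[O:8])[N-:2][N+:7](C)(C)C>>COC(=O)C[CH2:6][N:2]=[C:4]=[O:8].C[N:7](C)C`. On the left, N2 carries a formal negative charge and has two neighbours. One is C4, an acyl carbon with O8 double-bonded to it and C6 attached, and C6 is the methylene end of a chain that finishes in a methyl ester group. The other is N7, which bears a formal positive charge and three methyl groups. On the right stand two molecules. The chain now ends in N2, C4 sits between N2 and O8 with a double bond to each, and N7 is part of a neutral amine. Comparing the two sides, C6-N2 forms, C6-C4 breaks and N2-N7 breaks, and C4-N2 rises to a double bond.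

As drawn, from left to right, this step is a Curtius-type rearrangement of an N-acyl aminimide, the carbon group passing from the acyl carbon to nitrogen as the tertiary amine leaves.

Now the questions. How high is the saddle point that links these two ends? Does that height stay the same number when the level of theory changes and the geometries are kept? And what happens to it when a continuum medium replaces empty space?

A barrier needs a stated convention before it means anything, so let us fix one. Throughout, energies are given in electronic energy at ωB97M-V/def2-TZVP//B3LYP-D3(BJ)/def2-SVP in the gas phase and a barrier is counted from the reactant at its lowest located minimum, unless something else is named. On that footing the step faces a barrier of 40.3 kcal/mol at ωB97M-V/def2-TZVP//B3LYP-D3(BJ)/def2-SVP in the gas phase, in electronic energy, above the reactant at its lowest located minimum. That is one number for your question, and the same saddle point carries others.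

Keep the optimised structures and change only the way the energy is evaluated, and the barrier in electronic energy above the reactant at its lowest located minimum in the gas phase, always with the saddle point and the minima on both sides as optimised at B3LYP-D3(BJ)/def2-SVP, comes to 36.0 kcal/mol at B3LYP-D3(BJ)/def2-SVP, 32.5 kcal/mol at B3LYP/6-31G(d), 41.7 kcal/mol at M06-2X/6-31G(d) and 40.3 kcal/mol at ωB97M-V/def2-TZVP. Each of those can also be read as a shift from the level of the geometries. Set against B3LYP-D3(BJ)/def2-SVP, B3LYP/6-31G(d)//B3LYP-D3(BJ)/def2-SVP lowers the barrier, counted from the reactant at its lowest located minimum, by 3.5 kcal/mol; both barriers are in electronic energy in the gas phase. On the same footing, set against B3LYP-D3(BJ)/def2-SVP, M06-2X/6-31G(d)//B3LYP-D3(BJ)/def2-SVP raises the barrier, counted from the reactant at its lowest located minimum, by 5.7 kcal/mol; both barriers are in electronic energy in the gas phase.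

The last thing varied here is the medium, and the calculation treats two solvents with two continuum models each. For the first solvent, at B3LYP-D3(BJ)/def2-SVP, in electronic energy, a conductor-like polarizable continuum model of acetonitrile in place of the gas phase raises the barrier, counted from the reactant at its lowest located minimum, by 4.9 kcal/mol. With the second model of that solvent, at B3LYP-D3(BJ)/def2-SVP, in electronic energy, the SMD (solvation model based on density) continuum model of acetonitrile in place of the gas phase raises the barrier, counted from the reactant at its lowest located minimum, by 4.3 kcal/mol. For the other solvent, at B3LYP-D3(BJ)/def2-SVP, in electronic energy, a conductor-like polarizable continuum model of toluene in place of the gas phase raises the barrier, counted from the reactant at its lowest located minimum, by 2.7 kcal/mol. With its second model, at B3LYP-D3(BJ)/def2-SVP, in electronic energy, the SMD (solvation model based on density) continuum model of toluene in place of the gas phase raises the barrier, counted from the reactant at its lowest located minimum, by 1.7 kcal/mol.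

Where does the step lead once it is past the saddle point? The step ends on a -21.5 kcal/mol reaction energy at ωB97M-V/def2-TZVP//B3LYP-D3(BJ)/def2-SVP in the gas phase, in electronic energy, between the minima at the two ends of the path. It also carries a -26.7 kcal/mol reaction energy at B3LYP-D3(BJ)/def2-SVP in the gas phase, in electronic energy, between the minima at the two ends of the path.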